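The forecaster could see the two drawn structures, the list of bonds that change, the level of theory and the medium; it could see no energy, no optimised geometry and no bond order. The reactant `O/[CH:2]=[CH:5]/[C:3](=[O:7])[OH:6]` is an open chain of three carbon atoms. C2 carries a hydroxyl group, C5 stands in the middle, and C3 is the carbon of the carboxyl group, bonded to the carbonyl oxygen O7 and to the hydroxyl oxygen O6. In the product `O[CH:2]([OH:6])[CH:5]=[C:3]=[O:7]` the hydroxyl group of O6 stands on C2, which now bears two hydroxyl groups, while C5, C3 and O7 make up a cumulated chain of double bonds. Read off these drawings, C2-O6 forms and C3-O6 breaks. C2-C5 drops to a single bond, and C3-C5 rises to a double bond. The atoms C2, C5, C3 and O6 close a ring of four at the transition state, and O7 stands outside it.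

The forecaster reasoned that the step is a shift of the hydroxyl group from one end of the carbon chain to the other. It pictured O6 bridging C2 and C3 across C5 in a four-centre arrangement. To the forecaster, a migration of this kind should be disfavoured by orbital symmetry, and the barrier was expected to lie above those of ordinary pericyclic reactions. The forecaster argued that the substituents would add to the cost, since the reactant was thought to give up its conjugation and its carboxyl group for a cumulene. The forecaster inferred that the new bond C2-O6 should already be developed at the saddle point. It reasoned that the old bond C3-O6 should be stretched there, and it expected C3-O6 to be the longer of the two. As to position, the forecaster concluded that the transition state would be central.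

The geometry comes first. The optimised saddle point is marked by a single imaginary frequency of 515i cm-1, and the path runs in one stage. The forming bond runs toward C2-O6 at 1.41 Å at the product end of the path. On the way there the saddle point shows C2-O6 at 1.84 Å at the transition state. For this distance, the forecast of 1.92 Å for C2-O6 came out 0.08 Å too long, which counts as a hit. The breaking bond starts from C3-O6 at 1.36 Å at the reactant end of the path. The calculation finds C3-O6 at 1.67 Å at the transition state. The forecast of 1.98 Å for C3-O6 came out 0.31 Å too long. The expectation that C3-O6 would be the longer of the two bonds does not hold: at the transition state it is the shorter.

How far the bonds have changed is a question of bond orders; charges are IAO charges and bond orders are Wiberg bond orders in the IAO basis, at B3LYP-D3(BJ)/def2-SVP. For the forming bond, C2-O6 has made 48% of its change in bond order at the transition state. For the breaking bond, C3-O6 has made 45% of its change in bond order. Over the pair, the two forming and breaking bonds have made 46% of their change in bond order on average, and the change of the bonds is described by a synchronicity of 0.97 at the transition state. The carbon chain at the same point has a C2-C5 bond order of 1.16 at the transition state and a C3-C5 bond order of 1.40. On the place of the saddle point along the path, the blind forecast that the transition state would be central holds: the transition state is central.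

There remains the height of the path. Here energies are given in electronic energy at ωB97M-V/def2-TZVP//B3LYP-D3(BJ)/def2-SVP in the gas phase, unless something else is named, and a barrier is counted from the minimum at the reactant end of the path. The product minimum is set by a reaction energy in electronic energy between the minima at the two ends of the path at ωB97M-V/def2-TZVP//B3LYP-D3(BJ)/def2-SVP in the gas phase that comes to 25.0 kcal/mol. Two other functionals serve as a check on the climb: one yields a barrier in electronic energy above the minimum at the reactant end of the path at B3LYP-D3(BJ)/def2-SVP in the gas phase that comes to 57.0 kcal/mol. The second yields a barrier in electronic energy above the minimum at the reactant end of the path at M06-2X/def2-TZVP//B3LYP-D3(BJ)/def2-SVP in the gas phase that comes to 60.1 kcal/mol. The reference calculation arrives at a barrier in electronic energy above the minimum at the reactant end of the path at ωB97M-V/def2-TZVP//B3LYP-D3(BJ)/def2-SVP in the gas phase that comes to 56.8 kcal/mol. Against this value, the blind forecast of 58.0 kcal/mol for the barrier in electronic energy above the minimum at the reactant end of the path at ωB97M-V/def2-TZVP//B3LYP-D3(BJ)/def2-SVP in the gas phase came out 1.2 kcal/mol too high, which counts as a hit.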